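Student: In `OC(O)C[CH2:9][N+:6]#[C-:1]>>OC(O)C[CH2:9][C:1]#[N:6]`, what does the carbon chain do on its way from nitrogen to carbon, and how high is the climb?

Start with what is drawn. In `OC(O)C[CH2:9][N+:6]#[C-:1]` the methylene carbon C9 is bonded to N6, and N6 is triply bonded to the terminal carbon C1, with a formal positive charge on N6 and a formal negative charge on C1. On its other side C9 carries one further methylene group, and beyond that sits a carbon bearing two hydroxyl groups. In `OC(O)C[CH2:9][C:1]#[N:6]` the same chain hangs on C1, and N6 is the terminal atom. Two bonds are involved: C9-C1 forms and C9-N6 breaks.

From the structures alone, the forecaster pictured C9 sliding across the triple bond while it stayed loosely bonded to both N6 and C1. The forecaster judged that the two hydroxyl groups were too remote to take part, and it reasoned that a primary alkyl carbon should migrate with a barrier close to that of a methyl group. The forecaster expected both bonds to C9 to be stretched beyond ordinary single bonds at the bridged arrangement, and it expected C9-C1 to be the longer one. The forecaster argued that C9 would only begin to bond to C1 there, so that the change at C9-N6 should be the further along.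

Now the saddle point itself. The optimised structure has 1.80 Å for C9-C1 and 1.86 Å for C9-N6 at the transition state. The forecaster's guess that C9-C1 would be the longer of the two does not hold. For the forming bond, the forecast of 1.95 Å for C9-C1 is 0.15 Å longer than the calculated value and counts as a hit. The forecast of 1.85 Å for C9-N6 is 0.01 Å shorter than the calculated value and counts as a hit.

How far has each bond come? A word on terms: by bond order is meant the Wiberg bond order in the IAO basis, by charge the IAO charge, at B3LYP-D3(BJ)/def2-SVP. In the calculation, C9-C1 stands at 50% of its change in bond order at the transition state, and C9-N6 stands at 57% of its change in bond order. On the question of which of the two has gone further, the blind forecast that C9-N6 would be further along than C9-C1 at the transition state has the numbers leaning in its favour: they put C9-N6 ahead, though not by enough on every measure for a firm call. As to where the saddle point lies between the two ends, this is a central transition state.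

Only now the height. The convention is this: energies are given in electronic energy at ωB97M-V/def2-TZVP//B3LYP-D3(BJ)/def2-SVP in the gas phase, unless something else is named, and a barrier is counted from the minimum at the reactant end of the path. The migration of C9 costs a barrier in electronic energy above the minimum at the reactant end of the path at ωB97M-V/def2-TZVP//B3LYP-D3(BJ)/def2-SVP in the gas phase that comes to 38.0 kcal/mol. Regarding that height, the blind forecast of 38.0 kcal/mol for the barrier in electronic energy above the minimum at the reactant end of the path at ωB97M-V/def2-TZVP//B3LYP-D3(BJ)/def2-SVP in the gas phase is exactly the calculated value and counts as a hit. The step ends at the nitrile with a reaction energy of -20.8 kcal/mol in electronic energy between the minima at the two ends of the path at ωB97M-V/def2-TZVP//B3LYP-D3(BJ)/def2-SVP in the gas phase.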